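`C([C@@H](O)CNc1[c:6]([Cl:4])nc(c(n1)N)[N+](=O)[O-])O.CCC[NH2:1]`

Two bonds concern us today, C6-N1 and C6-Cl4, and here they stand in the reaction as drawn: `C([C@@H](O)CNc1[c:6]([Cl:4])nc(c(n1)N)[N+](=O)[O-])O.CCC[NH2:1]>>[NH2+:1]([c:6]1nc(c(nc1NC[C@H](O)CO)N)[N+](=O)[O-])CCC.[Cl-:4]`. C6-N1 forms and C6-Cl4 breaks. In the substrate, C6 is a ring carbon bearing Cl4, and N1 is the nitrogen of the propylamine. In the product, N1 carries a positive formal charge and Cl4 stands apart as chloride. The ring of the substrate has six atoms, two of them nitrogen, and it also carries an amino group, a nitro group and a side chain with two hydroxyl groups.

What happens here is an attack by a neutral amine at a heteroaryl carbon that carries chlorine.

You have one saddle point here, and its barrier can be quoted as several numbers, all correct. How high is it, then? In which kind of energy, and counted from what?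

A word on the setting: numbers mean gas-phase electronic energy, counted from the separated molecules, if nothing else is said. Both energies and geometries were computed with OrbMol v2, a neural network potential.

What do you get for the bare count? The calculation finds a 28.9 kcal/mol barrier in electronic energy above the separated molecules. A single starting conformer underlies the barrier.

Now change the kind of energy. What does the treatment of low modes after Grimme do? Each vibration's entropy is placed between that of a harmonic oscillator and that of a free rotor, and the softer the vibration, the closer to the rotor, while zero-point energy and enthalpy stay harmonic. With that treatment the same saddle point carries a 44.0 kcal/mol barrier in free energy (298 K, 1 atm, low modes treated after Grimme) above the separated molecules. Set beside the bare count, free energy in place of electronic energy raises the barrier from the isolated molecules by 15.1 kcal/mol.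

Is there a second zero? Yes: the two partners can also be taken as the minimum in which they sit together. What does that zero do to the number? The saddle point now carries a 35.8 kcal/mol barrier in electronic energy above the partners' complex. Counting from the complex of both partners instead of the separate molecules puts 6.9 kcal/mol on the electronic barrier. The other kind of energy gives a 38.4 kcal/mol barrier in free energy above the two partners' complex.

And where does the step lead? It has a reaction energy of -12.6 kcal/mol in electronic energy between the minima at either end, with the products still together as an ion pair (a count that starts at the reactant complex). The potential aims to copy ωB97M-V with def2-TZVPD. To match DFT on like steps, the energy of the saddle point was lowered by three tenths of a kcal/mol.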